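Notes to self on one ring closure. The forecaster saw the drawn structures, the list of bonds that change, the method and the medium, and nothing else: no energy, no distance, no bond order from the calculation.

What the drawings show comes first. To fix the names, partner A is `C[N-:4][N+:7]#[C:6]C(F)(F)F`, which bears N4, C6 and N7, and partner B is `[CH:1]#[C:3]C(C)=O`, which bears C1 and C3. In partner A the atoms run N4, N7, C6 in a row; N4 has the formal negative charge and a methyl group, N7 has the formal positive charge, and C6 bears the trifluoromethyl group. In partner B the triple bond joins C1, which has only a hydrogen, to C3, which bears the acetyl group. The labelled reaction is `C[N-:4][N+:7]#[C:6]C(F)(F)F.CC(=O)[C:3]#[CH:1]>>CC(=O)[c:3]1[n:4](C)[n:7][c:6](C(F)(F)F)[cH:1]1`. C6-C1 forms and N4-C3 forms, and that closes a ring of five atoms in the product `CC(=O)[c:3]1[cH:1][c:6](C(F)(F)F)[n:7][n:4]1C`. The triple bonds C1-C3 and C6-N7 end up as ring bonds of the product.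

Now the forecaster's reasoning, kept short. The forecaster pictured both new bonds closing in a single event. It reasoned that the ring made here is a very stable one, so that the step should release a great deal of energy. From that it expected an early transition state with both new bonds still long. The forecaster argued that the acetyl group would polarise the triple bond toward the end that has the hydrogen. It thought the filled orbital of the three-atom partner would weigh most heavily on its carbon end. The carbon-carbon contact was therefore expected to be the shorter one, and the nitrogen-carbon contact was expected to be the longer one. On the barrier, the forecaster reasoned that the trifluoromethyl group should weaken the three-atom partner as a donor, while the acetyl group should make the alkyne a good taker of electrons. It thought that the two effects would partly cancel. It also assumed that three-atom partners of this type would react readily anyway, and from there it guessed its barrier.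

On to the computed saddle point, where the reacting atoms form a ring of five atoms. Geometry is the natural place to start. The carbon-carbon contact comes out as C6-C1 measuring 2.26 Å at the transition state. The forecast of 2.15 Å for C6-C1 is 0.11 Å shorter than the calculated value and counts as a hit. For scale, the finished bond is C6-C1 measuring 1.40 Å at the product end of the path. The optimised structure then has N4-C3 measuring 2.67 Å at the transition state. On that distance, the forecast of 2.55 Å for N4-C3 is 0.12 Å shorter than the calculated value and counts as a hit. Its end value is N4-C3 measuring 1.38 Å at the product end of the path.

How far have the bonds come in electronic terms? A convention to note here: bond orders are Wiberg bond orders in the IAO basis and charges are IAO charges, at B3LYP-D3(BJ)/def2-SVP. By that count C6-C1 stands at 17% of its change in bond order at the transition state, and N4-C3 stands at 8% of its change in bond order. Pooling them, on average the two forming bonds stand at 13% of their change in bond order. As to where the saddle point sits on the path: the blind forecast that the transition state would be early holds: the transition state is early.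

Some charge moves between the two molecules as well: partner A has given up 0.11 e of charge at the transition state, and partner B has taken up 0.11 e of charge at the transition state.

Energies remain. The convention for these notes: the level is ωB97M-V/def2-TZVP//B3LYP-D3(BJ)/def2-SVP in the gas phase and the energies are given in electronic energy, unless something else is named; a barrier is counted from the separated molecules. Across the whole step the calculation finds a -123.6 kcal/mol reaction energy in electronic energy between the separate, relaxed molecules of the two sides at ωB97M-V/def2-TZVP//B3LYP-D3(BJ)/def2-SVP in the gas phase. The climb to the saddle point comes out as a barrier of 2.6 kcal/mol in electronic energy above the separated molecules at ωB97M-V/def2-TZVP//B3LYP-D3(BJ)/def2-SVP in the gas phase. Set against this number, the blind forecast of 12.0 kcal/mol for the barrier in electronic energy above the separated molecules at ωB97M-V/def2-TZVP//B3LYP-D3(BJ)/def2-SVP in the gas phase lies 9.4 kcal/mol over the calculated value.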